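Begin at the reactant end of the path, before any bond has started to change. Two partners are present, and the reaction as drawn runs `[BH3-:1][NH3+:9].Fc1ccc([C:7](C2CC2)=[O:5])cc1>>[BH2:1][NH2:9].Fc1ccc([C@H:7](C2CC2)[OH:5])cc1`. The step drawn here, read from left to right, is a transfer of two hydrogens from an amine borane to a carbonyl group.

Take the partners one at a time. What is the left-hand molecule? It is `[BH3-:1][NH3+:9]`: a boron atom, B1, joined to a nitrogen atom, N9, with three hydrogens on each. As drawn, B1 has a formal negative charge and N9 a formal positive charge. Pick out one hydrogen at each end and name it after the atom it starts on: H1 on B1 and H9 on N9. The two remaining hydrogens on B1 and the two remaining on N9 stay in place, and you find them again in the product `BN`, where neither atom has a formal charge.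

And the other partner? It is the ketone `[O:5]=[C:7](c1ccc(F)cc1)C1CC1`. Its carbonyl carbon is C7, its oxygen is O5, and a double bond joins the two. O5 bears nothing else. C7 bears two groups. One is a cyclopropyl group. That ring is made of three carbon atoms. The other is a phenyl ring with a fluorine atom para to the carbon attached to the carbonyl group. Both groups come through the step with their bonds as drawn.

Which bonds have to change to get from left to right? Follow the two named hydrogens. H1 starts on boron and ends on carbon: B1-H1 breaks and H1-C7 forms. H9 starts on nitrogen and ends on oxygen: H9-N9 breaks and H9-O5 forms. That makes two bonds that break and two that form, among six named atoms. C7-O5 drops to a single bond, and O5 is then the oxygen of a hydroxyl group in the alcohol `[OH:5][C@H:7](c1ccc(F)cc1)C1CC1`. What does C7 bear in that product? It bears H1, the hydroxyl group, the cyclopropyl group and the fluorinated phenyl ring. Between B1 and N9, the drawn structures show a single line on both sides of the arrow.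

Counted from the complex of the two partners, the energies are electronic, at B3LYP-D3(BJ)/def2-SVP in the gas phase; how far a bond has come is measured by the share made of its change in Wiberg bond order from end to end of the path. The step has a barrier of 15.5 kcal/mol and a reaction energy of -8.9 kcal/mol. At the saddle point H9-O5 measures 1.32 Å (bond order 0.33), H1-C7 measures 1.39 Å (bond order 0.41), H9-N9 measures 1.18 Å (bond order 0.56) and B1-H1 measures 1.37 Å (bond order 0.51). On the mean the four forming and breaking bonds have come 40% of their way at the saddle point; the 97 steps of its class computed alike show a median of 38%, eight of ten between 35% and 41%: this step lies at the upper edge of that span, within a point of its end. Halved at the median of their reaction energies, -15.3 kcal/mol, these steps show a median of 38% at the saddle points of the more downhill half and of 39% in the other half: within a point of each other: in this class the two halves do not part; this step is of the less downhill half. Beside two other classes computed alike, from the most downhill on, each with its median reaction energy and the median of how far the bonds have come at its saddle points: a 1,3-dipolar cycloaddition of an azimine to an alkyne, 158 steps: -51.5 kcal/mol, 30%; this step's class, 97 steps: -15.3 kcal/mol, 38%; a cheletropic loss of carbon monoxide from a cyclic ketone to a diene, 333 steps: +28.4 kcal/mol, 58%. Eight of ten or more of the steps of this step's class keep within 3 points of its median; allow for as much on a next step of the class.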